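`CC[N+:3](=[CH2:2])[O-:4].C[C:6]#[C:8]Br`

Every member of this series has a methylene end at C2 and an oxygen without further substituent at O4, and the group that varies stands on N3, the atom between them. Across from them stands one alkyne, `C[C:6]#[C:8]Br`, with a methyl group on C6 and bromine on C8. The ethyl member shows the common change: `CC[N+:3](=[CH2:2])[O-:4].C[C:6]#[C:8]Br>>CC[N:3]1[CH2:2][C:6](C)=[C:8](Br)[O:4]1`. Two bonds form, C2-C6 and O4-C8, and the reacting atoms make up a ring of five atoms at the transition state. C2-N3 drops to a single bond, and the triple bond between C6 and C8 ends as a double bond.

The attached atom of the varied group lies two bonds from C2 and two bonds from O4. Three members attach through a methylene: the ethyl member `C=[N+]([O-])CC`, the allyl member `C=CC[N+](=C)[O-]` and the (methoxycarbonyl)methyl member `C=[N+]([O-])CC(=O)OC`. Beyond that methylene stand a methyl group, a carbon-carbon double bond and an ester group. The other two attach through a ring carbon: the cyclopropyl member `C=[N+]([O-])C1CC1` through a ring of three atoms, the phenyl member `C=[N+]([O-])c1ccccc1` through a ring of six.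

The forecaster reasoned that an alkyl group on N3 would push electron density into the dipole and lower the barrier. It reasoned that the cyclopropyl group would do this best among the saturated groups and would have the lowest barrier. The forecaster expected that the ethyl group would come next, and that the allyl group would sit just above it. It thought that the double bond of the allyl group would weaken the donation slightly. The ester of the (methoxycarbonyl)methyl group was expected to drain the dipole and to put its barrier above those of the simple alkyl groups. The forecaster argued that the phenyl group would conjugate with the dipole and stabilise the separated reactant. It expected that this conjugation would be partly lost at the transition state, and that the phenyl group would give the highest barrier of the set.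

For the numbers that come next, the level is ωB97M-V/def2-TZVP//B3LYP-D3(BJ)/def2-SVP in the gas phase and the energies are given in electronic energy, unless something else is named; a barrier is counted from the separated molecules. Now the barriers. The blind forecast that the barriers would rise in the order the cyclopropyl member, the ethyl member, the allyl member, the (methoxycarbonyl)methyl member and the phenyl member does not hold: in rising order of the barrier in electronic energy above the separated molecules at ωB97M-V/def2-TZVP//B3LYP-D3(BJ)/def2-SVP in the gas phase: the (methoxycarbonyl)methyl member, 11.6 kcal/mol, and the phenyl member, 11.6 kcal/mol, about the same; the allyl member, 14.2 kcal/mol, and the ethyl member, 14.9 kcal/mol, and the cyclopropyl member, 15.1 kcal/mol, about the same. In the calculation the series spans a range of 3.5 kcal/mol between the lowest and the highest value of the barrier in electronic energy above the separated molecules at ωB97M-V/def2-TZVP//B3LYP-D3(BJ)/def2-SVP in the gas phase in the series. Alongside it stands a range of 4.4 kcal/mol between the lowest and the highest value of the barrier in electronic energy above the separated molecules at B3LYP-D3(BJ)/def2-SVP in the gas phase in the series.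

What of the reaction energies? In rising order of the reaction energy in electronic energy between the separate, relaxed molecules of the two sides at ωB97M-V/def2-TZVP//B3LYP-D3(BJ)/def2-SVP in the gas phase: the (methoxycarbonyl)methyl member, -57.2 kcal/mol, and the phenyl member, -56.2 kcal/mol, about the same; the allyl member, -54.3 kcal/mol, and the cyclopropyl member, -53.8 kcal/mol, and the ethyl member, -53.4 kcal/mol, about the same. Among the five members, in every pair that differs in both, the lower barrier in electronic energy above the separated molecules at ωB97M-V/def2-TZVP//B3LYP-D3(BJ)/def2-SVP in the gas phase goes with the lower reaction energy between the separate, relaxed molecules of the two sides. Next come the distances at the transition state.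

The optimised structures show 2.23 Å for C2-C6 and 2.14 Å for O4-C8 at the transition state of the ethyl member, 2.24 Å for C2-C6 and 2.15 Å for O4-C8 at the transition state of the allyl member and 2.21 Å for C2-C6 and 2.16 Å for O4-C8 at the transition state of the cyclopropyl member. The remaining two show 2.28 Å for C2-C6 and 2.18 Å for O4-C8 at the transition state of the phenyl member and 2.26 Å for C2-C6 and 2.16 Å for O4-C8 at the transition state of the (methoxycarbonyl)methyl member. How does the C2-C6 distance go with the barrier? Among the five members, in every pair that differs in both, the lower barrier in electronic energy above the separated molecules at ωB97M-V/def2-TZVP//B3LYP-D3(BJ)/def2-SVP in the gas phase goes with the longer C2-C6 distance at the transition state; in two further pairs the barrier differs though that distance does not. Bond orders are Wiberg bond orders in the IAO basis, at B3LYP-D3(BJ)/def2-SVP.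

How far have the bonds come at the transition state? The transition state is early in all five members. Among the members, the two forming bonds have made 27% of their change in bond order on average at the transition state of the phenyl member; beside it, the two forming bonds have made 30% of their change in bond order on average at the transition state of the cyclopropyl member. Now the balance of the two new bonds. At the transition state of the ethyl member, C2-C6 and O4-C8 are about equally far along, and at the transition state of the phenyl member, C2-C6 and O4-C8 are about equally far along. C2-C6 and O4-C8 are about equally far along at the transition state of the allyl member, and C2-C6 and O4-C8 are about equally far along at the transition state of the (methoxycarbonyl)methyl member. The calculation gives a synchronicity of 0.90 at the transition state of the cyclopropyl member, beside a synchronicity of 0.93 at the transition state of the ethyl member.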